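In `c1c[c:5]([O:1][CH2:3][CH:10]=[CH2:8])[cH:6][c:7](-c2ncco2)c1>>C1=C[C:5](=[O:1])[C@H:6]([CH2:8][CH:10]=[CH2:3])[C:7](c2ncco2)=C1` the bonds to make and break are C6-C8, which forms, and O1-C3, which breaks. Reading the drawing from left to right, the allyl chain hangs on the ring through O1 at C5, and its terminal carbon C8 ends up on C6, the ring carbon between C5 and C7. C7 carries the five-membered ring with nitrogen and oxygen in it, and that ring stays on C7 in the product.

The step drawn here, read from left to right, is a Claisen-type [3,3]-sigmatropic rearrangement of an allyl vinyl or allyl aryl ether, sulfide or amine.

The drawn product tells what else has to change. C5-O1 rises to a double bond, which gives a ketone, and C3-C10 rises to a double bond, which leaves C3 as the new methylene end. C10-C8 drops to a single bond, and so do C6-C5 and C7-C6, the ring bonds on either side of C6. The benzene ring of the reactant is gone, and C6 now carries a hydrogen and the allyl chain.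

Anyone planning this step wants a barrier, and a barrier belongs to a level of theory. How high is it here, what reaction energy goes with it, and how far do those two numbers differ from level to level?

The saddle point and the minima on both sides were optimised at a single level, and each further level is a single point on those geometries. At that saddle point six of the seven labelled atoms form a ring, a bond that changes lies outside it, and the shape is a boat. The level is B3LYP-D3(BJ)/def2-SVP in the gas phase, the energies are given in electronic energy and a barrier is counted from the reactant at its lowest located minimum, unless something else is named. On that footing the calculation arrives at a barrier that comes to 36.0 kcal/mol above the reactant at its lowest located minimum, in electronic energy at B3LYP-D3(BJ)/def2-SVP in the gas phase. The product side comes with an 8.8 kcal/mol reaction energy between the reactant and the product, each at its lowest located minimum, in electronic energy at B3LYP-D3(BJ)/def2-SVP in the gas phase.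

Start with the two levels whose names open like the geometry's own. One of them brings a barrier that comes to 38.4 kcal/mol above the reactant at its lowest located minimum, in electronic energy at B3LYP/6-31G(d)//B3LYP-D3(BJ)/def2-SVP in the gas phase. Beside that barrier stands a 10.8 kcal/mol reaction energy between the reactant and the product, each at its lowest located minimum, in electronic energy at B3LYP/6-31G(d)//B3LYP-D3(BJ)/def2-SVP in the gas phase. Set against B3LYP-D3(BJ)/def2-SVP, B3LYP/6-31G(d)//B3LYP-D3(BJ)/def2-SVP raises the barrier, counted from the reactant at its lowest located minimum, by 2.4 kcal/mol; both barriers are in electronic energy in the gas phase.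

The other of the two returns a barrier that comes to 34.1 kcal/mol above the reactant at its lowest located minimum, in electronic energy at B3LYP-D3(BJ)/def2-TZVP//B3LYP-D3(BJ)/def2-SVP in the gas phase. Its product side shows an 8.2 kcal/mol reaction energy between the reactant and the product, each at its lowest located minimum, in electronic energy at B3LYP-D3(BJ)/def2-TZVP//B3LYP-D3(BJ)/def2-SVP in the gas phase. Set against B3LYP-D3(BJ)/def2-SVP, B3LYP-D3(BJ)/def2-TZVP//B3LYP-D3(BJ)/def2-SVP lowers the barrier, counted from the reactant at its lowest located minimum, by 1.9 kcal/mol; both barriers are in electronic energy in the gas phase.

Next comes a level that keeps the basis set of the geometry's own level under another functional name. Here the calculation lands on a barrier that comes to 39.6 kcal/mol above the reactant at its lowest located minimum, in electronic energy at PBE0-D3(BJ)/def2-SVP//B3LYP-D3(BJ)/def2-SVP in the gas phase. With it goes an 8.6 kcal/mol reaction energy between the reactant and the product, each at its lowest located minimum, in electronic energy at PBE0-D3(BJ)/def2-SVP//B3LYP-D3(BJ)/def2-SVP in the gas phase. Set against B3LYP-D3(BJ)/def2-SVP, PBE0-D3(BJ)/def2-SVP//B3LYP-D3(BJ)/def2-SVP raises the barrier, counted from the reactant at its lowest located minimum, by 3.6 kcal/mol; both barriers are in electronic energy in the gas phase.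

Two levels remain, each with another functional name and another basis set. The first of them yields a barrier that comes to 42.7 kcal/mol above the reactant at its lowest located minimum, in electronic energy at M06-2X/6-311+G(d,p)//B3LYP-D3(BJ)/def2-SVP in the gas phase. Its partner on the product side is a 9.1 kcal/mol reaction energy between the reactant and the product, each at its lowest located minimum, in electronic energy at M06-2X/6-311+G(d,p)//B3LYP-D3(BJ)/def2-SVP in the gas phase. Set against B3LYP-D3(BJ)/def2-SVP, M06-2X/6-311+G(d,p)//B3LYP-D3(BJ)/def2-SVP raises the barrier, counted from the reactant at its lowest located minimum, by 6.7 kcal/mol; both barriers are in electronic energy in the gas phase.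

The second of them brings a barrier that comes to 42.7 kcal/mol above the reactant at its lowest located minimum, in electronic energy at ωB97X-D/def2-TZVP//B3LYP-D3(BJ)/def2-SVP in the gas phase. For the product side there is a 7.8 kcal/mol reaction energy between the reactant and the product, each at its lowest located minimum, in electronic energy at ωB97X-D/def2-TZVP//B3LYP-D3(BJ)/def2-SVP in the gas phase. Set against B3LYP-D3(BJ)/def2-SVP, ωB97X-D/def2-TZVP//B3LYP-D3(BJ)/def2-SVP raises the barrier, counted from the reactant at its lowest located minimum, by 6.7 kcal/mol; both barriers are in electronic energy in the gas phase.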